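The forecaster thought of the ring that the two molecules must close. It reasoned that closing this ring should release a great deal of energy. It concluded that a step so strongly downhill should have an early transition state close to the separated molecules.

The step drawn here, read from left to right, is a 1,3-dipolar cycloaddition of a nitrile imine to an alkyne. Partner A is `Cl[C:7]#[N+:4][N-:1]c1ccccc1`, which bears N1, N4 and C7, and partner B is `C[C:5]#[C:9]SC`, which bears C5 and C9. Partner A carries the chlorine on C7 and the phenyl group on N1, with N4 between these two ends. Partner B carries the methylthio group on C9 and the methyl group on C5. Two new bonds, C7-C5 and N1-C9, close the ring of the product, in which C7 keeps its chlorine, N1 its phenyl group, C9 its methylthio group and C5 its methyl group.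

The forecaster argued that C7 should be the electrophilic end of the dipole and that N1 should be its nucleophilic end. It reasoned that the sulfur lone pair should push electron density onto C5 and that C9 should be left as the electrophilic carbon of the alkyne. C7 meeting C5 was thought to be the matched donor-acceptor contact. The forecaster concluded that C7-C5 should be the shorter of the two forming bonds at the transition state and that N1-C9 should be noticeably longer. The forecaster judged that the chlorine and the phenyl group should make the dipole less reactive than a bare parent. It expected the methylthio group to activate the alkyne. It reasoned that bringing two molecules together should carry an entropic penalty and that this penalty should add to the electronic barrier.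

How far apart do the reacting atoms stand at the transition state? The optimised structure has a C7-C5 distance of 2.34 Å at the transition state. The forecast of 2.22 Å for C7-C5 came out 0.12 Å too short, which counts as a hit. The other forming bond has an N1-C9 distance of 2.75 Å. The forecast of 2.60 Å for N1-C9 came out 0.15 Å too short, which counts as a hit. For scale, the same path ends with a C7-C5 distance of 1.42 Å at the product end of the path and an N1-C9 distance of 1.39 Å.

Distances are one description of this structure, and the electron distribution offers another. A definition is needed for that description: the bond orders are of Wiberg's kind, in the IAO basis and the charges are IAO charges, at B3LYP-D3(BJ)/def2-SVP. The two forming bonds appear in the calculation as C7-C5 with a bond order of 0.20 at the transition state and N1-C9 with a bond order of 0.11. The bonds already present in the two partners stand at N4-N1 with a bond order of 1.40, C7-N4 with a bond order of 2.02 and C5-C9 with a bond order of 2.51. Along the path the bonds change in one stage. Along the path N1-C9 lags behind C7-C5. The calculation also assigns a synchronicity of 0.74 at the transition state. C7-C5 has made 16% of its change in bond order at the transition state, and N1-C9 has made 9% of its change in bond order. The two forming bonds have made 13% of their change in bond order on average. The blind forecast that the transition state would be early holds: the transition state is early.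

Which pair of frontier orbitals lies closer in energy? Partner A has the HOMO of partner A at -6.1 eV at B3LYP-D3(BJ)/def2-SVP and the LUMO of partner A at -2.4 eV at B3LYP-D3(BJ)/def2-SVP. Partner B has the HOMO of partner B at -5.8 eV at B3LYP-D3(BJ)/def2-SVP and the LUMO of partner B at 0.2 eV at B3LYP-D3(BJ)/def2-SVP. The gap from the HOMO of partner A to the LUMO of partner B at B3LYP-D3(BJ)/def2-SVP, 6.3 eV, is larger than the gap from the HOMO of partner B to the LUMO of partner A at B3LYP-D3(BJ)/def2-SVP, 3.4 eV. The flow of charge between the molecules can be stated directly: partner A has taken up 0.04 e of charge at the transition state, and partner B has given up 0.04 e of charge at the transition state. The atoms at the ends of the forming bonds can then be followed one at a time. For the carbon of the dipole, the reactant end has C7 with a charge of -0.13 e at the reactant end of the path, and the transition state has C7 with a charge of -0.05 e at the transition state. For its partner on the alkyne, the reactant end has C5 with a charge of -0.05 e at the reactant end of the path, and the transition state has C5 with a charge of -0.04 e at the transition state.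

The energies remain. In what follows, energies are given in free energy (low modes after Grimme, 1 atm) at ωB97M-V/def2-TZVP//B3LYP-D3(BJ)/def2-SVP in the gas phase, unless something else is named, and a barrier is counted from the separated molecules. Reshaping each partner for the transition state costs energy, and the electronic distortion energy of partner A at B3LYP-D3(BJ)/def2-SVP in the gas phase, 7.2 kcal/mol, is larger than that of partner B, 5.8 kcal/mol. Set against that cost stands an electronic interaction energy of -12.2 kcal/mol between the two distorted partners at the transition state at B3LYP-D3(BJ)/def2-SVP in the gas phase. The step as a whole comes with a reaction energy of -94.6 kcal/mol in free energy (low modes after Grimme, 1 atm) between the separate, relaxed molecules of the two sides at ωB97M-V/def2-TZVP//B3LYP-D3(BJ)/def2-SVP in the gas phase. The climb to the transition state amounts to a barrier of 21.3 kcal/mol in free energy (low modes after Grimme, 1 atm) above the separated molecules at ωB97M-V/def2-TZVP//B3LYP-D3(BJ)/def2-SVP in the gas phase. The blind forecast of 23.0 kcal/mol for the barrier in free energy (low modes after Grimme, 1 atm) above the separated molecules at ωB97M-V/def2-TZVP//B3LYP-D3(BJ)/def2-SVP in the gas phase came out 1.7 kcal/mol too high, which counts as a hit.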